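As drawn in `[H]/N=C(/N)[N+:2](O)([O-:5])[CH3:9]>>[H]/N=C(/N)[N:2](O)[O:5][CH3:9]`, four groups sit on N2: the methyl carbon C9, the oxygen O5, a hydroxy group and the central carbon of an amidine unit, which bears an imino group and an amino group. A class here gathers steps in which the same bonds change; in this step a carbon-oxygen bond forms and a carbon-nitrogen bond breaks; its fellow members are steps that start from one molecule, from a public data set, recomputed here. In the steps of one class the same bonds change and the same ones share an atom; the members have at most 10 non-hydrogen atoms. N2 carries a formal positive charge and O5, bonded to N2 alone, a formal negative charge, so the reactant is a neutral molecule with opposite formal charges on two adjacent atoms. Reactant and product are isomers, and the difference between them lies at three atoms: N2, O5 and C9. The methyl group changes its place: C9-N2 breaks and C9-O5 forms. The two atoms between which it passes are already bonded to each other in the reactant. At the saddle point, the reacting atoms N2, O5 and C9 form a ring of three atoms. New in the product is the methoxy group on N2: O5 now bears C9 beside N2 and carries no formal charge, and N2, with three substituents, is neutral as well.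

Both barriers are electronic energies in the gas phase, counted from the minimum at the reactant end of the path, on geometries from B3LYP-D3(BJ)/def2-SVP. This step's barrier reads 66.1 kcal/mol at M06-2X/def2-TZVP and 64.3 kcal/mol at ωB97M-V/def2-TZVP, a move by -1.8 kcal/mol. Its class, 145 steps computed alike, has a median of -2.1 kcal/mol for that change, with eight of ten from -3.2 kcal/mol to +0.1 kcal/mol: this step lies inside that span. The class's median move, -2.1 kcal/mol, is smaller than the allowance, so it is the allowance that counts; what carries over to a next step computed alike is the barrier at M06-2X/def2-TZVP plus the class's median, with an allowance of 2.2 kcal/mol, as an estimate of the barrier at ωB97M-V/def2-TZVP: in the class itself that held for eight of ten or more of the steps. Left as it stands, this step's 66.1 kcal/mol at M06-2X/def2-TZVP lies 1.8 kcal/mol from its barrier at ωB97M-V/def2-TZVP; adding the median gives 64.0 kcal/mol and leaves 0.3 kcal/mol: within the allowance. The 145 steps counted include this step.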